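`[Au+:3]<-1(<-[CH:4]#[C:5]1CN[C:2](=[O:6])[C@@H]1CCSc2c1cc(c(Cl)c2)Cl)<-[C:1]1N(C=CN1c1c(cccc1C)C)c1c(cccc1C)C`

The organic partner is a terminal alkyne, C4-C5, held side-on by Au3; a methylene on C5 leads through an amide nitrogen to the carbonyl C2-O6, and C2 carries a dichlorinated thiochromane whose stereocentre is the ring carbon attached to C2. The step reads: `[Au+:3]<-1(<-[CH:4]#[C:5]1CN[C:2](=[O:6])[C@@H]1CCSc2c1cc(c(Cl)c2)Cl)<-[C:1]1N(C=CN1c1c(cccc1C)C)c1c(cccc1C)C>>[Au:3](/[CH:4]=[C:5]1/[O:6][C:2](=[NH+]C1)[C@@H]1CCSc2cc(c(Cl)cc12)Cl)<-[C:1]1N(C=CN1c1c(C)cccc1C)c1c(C)cccc1C`. The step is the attack of an amide oxygen on an alkyne bound to gold. In the starting complex Au3 holds a dixylyl imidazolylidene carbene, attached through its carbene carbon C1. The source of both energies and geometries is the neural network potential OrbMol v2. As drawn, C5-O6 forms, and Au3-C5 breaks. In the end structure, C4 is a vinyl carbon attached to Au3 and doubly bonded to C5, and C5 belongs to a five-membered oxazoline ring built from O6, C2, the nitrogen and the methylene. That nitrogen carries a hydrogen and the drawn positive charge, and C1 remains on Au3 throughout. The drawing leaves the path open. How far has O6 reached C5 at the top of the barrier, and how much of the Au3-C5 contact remains there? At the top of the barrier C5-O6 is 1.98 Å, in the final form 1.47 Å. Au3-C5 is 2.65 Å at the top of the barrier, against 2.27 Å in the starting form and 2.93 Å in the final form. Does Au3 shift onto C4 along the way? Au3-C4 runs from 2.21 Å through 2.10 Å at the top of the barrier to 2.04 Å. The angle Au3-C4-C5 passes from 77° through 101° at the top of the barrier to 120°. How do the alkyne and the carbonyl respond? C4-C5 comes to 1.26 Å at the top of the barrier, against 1.22 Å in the starting form and 1.31 Å in the final form. In the starting form O6-C2 is 1.22 Å, at the top of the barrier 1.24 Å, in the final form 1.29 Å. Does the axis through gold hold? The angle C1-Au3-C4 passes from 171° at the top of the barrier to 175° in the final form. OrbMol v2 imitates ωB97M-V/def2-TZVPD, and a small network trained at that level on similar steps corrected the electronic energies. The system holds one positive charge in all, with no counterion. Counting starts at the starting minimum, with gas-phase electronic energy. The step requires a climb of 10.2 kcal/mol to the saddle point. The path started from one initial conformer. The step ends 2.5 kcal/mol below its start. The final form then faces an activation barrier of 12.7 kcal/mol for the way back. Just this one step of the cycle was calculated.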